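Start with what sits on the reacting atoms in this reaction: `C[C:2](=O)[C:1](N)=O.CO[CH:9]=[CH2:7]>>CO[CH:9]([C:1](N)=O)[CH2:7][C:2](C)=O`. You have two molecules on the left. What does `C[C:2](=O)[C:1](N)=O` carry? C2 is a ketone carbon, bearing a methyl group and a carbonyl oxygen. Its neighbour C1 is an amide carbon, bearing a carbonyl oxygen and an amino group. These two carbonyl carbons are joined directly by the single bond C1-C2. And `[CH2:7]=[CH:9]OC`? Its double bond is C9-C7. C9 bears a methoxy group and one hydrogen, and C7 is a methylene end with two hydrogens. Count the rings as drawn: the two reactants have none, and the product has none. That is the starting material of this step, and you can now place it among its relatives. The steps of its class are taken from two public data sets and computed anew: those in which the same pattern of bonds between the same elements forms, breaks and changes in order. Which bonds change here? Two bonds form, C9-C1 and C7-C2. One bond breaks, C1-C2. C9-C7 drops to a single bond. All four changes belong to the same step. What do the reacting atoms look like at the saddle point? The transition state has a ring of four atoms: C1, C2, C7 and C9. And what is new in `CO[CH:9]([CH2:7][C:2](C)=O)[C:1](N)=O`? The methoxy-bearing carbon C9 now bears the amide group, and the methylene carbon C7 now bears the acetyl group, with C2 still a ketone carbon and C1 still an amide carbon. The two carbonyl carbons now have C9 and C7 between them. The geometries come from B3LYP-D3(BJ)/def2-SVP; the barriers, electronic energies in the gas phase, count from the separated molecules. From M06-2X/def2-TZVP to ωB97M-V/def2-TZVP this step's barrier goes from 49.4 kcal/mol to 49.1 kcal/mol: by -0.3 kcal/mol. The class's own record, 189 steps computed alike: a median move of +0.1 kcal/mol, eight of ten from -1.0 kcal/mol to +1.5 kcal/mol: this step lies inside that span. The class's median move, +0.1 kcal/mol, is small: what counts on a next step of this class computed alike is the allowance: the barrier at M06-2X/def2-TZVP with the median added came within 1.4 kcal/mol of the barrier at ωB97M-V/def2-TZVP in eight of ten or more of these steps. On this step itself 49.4 kcal/mol with the median added gives 49.5 kcal/mol, 0.4 kcal/mol from the 49.1 kcal/mol at ωB97M-V/def2-TZVP: within that allowance; taken as it is, the barrier at M06-2X/def2-TZVP misses that at ωB97M-V/def2-TZVP by 0.3 kcal/mol; this step is one of the 189 steps counted.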